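`CC[C:7]1=[C:3](OC)[C@H:1]2CC[C@@H:4]1[C:9]2=[O:2]>>CC[C:7]1=[CH:4]CC[CH:1]=[C:3]1OC.[C-:9]#[O+:2]`

`CCO[C:7]1=[C:3](OC)[C@H:1]2CC[C@@H:4]1[C:9]2=[O:2]>>CCO[C:7]1=[CH:4]CC[CH:1]=[C:3]1OC.[C-:9]#[O+:2]`

Taken from left to right as drawn, each of the two reactions is a cheletropic loss of carbon monoxide from a cyclic ketone to a diene.

The ethyl member and the ethoxy member differ in one group, the group on C7: an ethyl group in the ethyl member, and in the ethoxy member an ethoxy group, bound to C7 through its oxygen atom. The left-hand side of each reaction holds one molecule, a bicyclic ketone. Its six-membered ring consists of C1, C3, C7, C4 and two methylene carbons, with a double bond between C3 and C7, and the carbonyl carbon C9, double-bonded to O2, bridges C1 and C4. The right-hand side holds two molecules, a six-membered cyclic diene and carbon monoxide. The bonds C1-C9 and C4-C9 are gone, so C9 and O2 make up the carbon monoxide, drawn with a triple bond, a negative formal charge on C9 and a positive one on O2. In the ring, C1-C3 rises to a double bond, C7-C4 rises to a double bond, and C3-C7 drops to a single bond. On the left-hand side the changed group stands on one end of the C3-C7 double bond, next to C4, an end of the breaking bond C4-C9. On the right-hand side it stands on one end of the C7-C4 double bond, next to C3.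

One definition serves both members: right-hand side less left-hand side, taken between the separate, relaxed molecules of the two sides; the four reaction energies are electronic energies, computed at B3LYP-D3(BJ)/def2-SVP; a difference of 1.0 kcal/mol or less is too close to call; above that, the lower reaction energy is the more negative or less positive one; the structures of reactants and products were optimised once, in the gas phase, and both media use them.

In the gas phase, 7.8 kcal/mol is computed as the reaction energy of the ethyl member, 7.1 kcal/mol as that of the ethoxy member; neither is named as the lower, since 0.7 kcal/mol is too close to call.

The ethyl member has a reaction energy of 10.4 kcal/mol in a conductor-like polarizable continuum model of acetonitrile, the ethoxy member one of 8.1 kcal/mol: a difference of 2.3 kcal/mol, and the ethoxy member lies lower.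

The difference, the ethoxy member's reaction energy less the ethyl member's, is what a formal exchange would cost or give: the ethoxy member's reaction forwards together with the ethyl member's backwards.

Between the gas phase and the conductor-like model of acetonitrile the shifts in reaction energy are +2.6 kcal/mol for the ethyl member, +1.0 kcal/mol for the ethoxy member; the difference between the two changes by 1.6 kcal/mol, from -0.7 kcal/mol to -2.3 kcal/mol.

Within the class (320 counted pairs from 264 reactions), 0.4 kcal/mol is the median size of a difference's change, 2.3 kcal/mol that of a reaction energy's shift; in eight pairs out of ten the change is 0.9 kcal/mol or less; ranking is possible in the gas phase for 192 pairs: in the conductor-like model of acetonitrile the ranking comes out the same in 175, opposite in none, too close to call in 17; this pair is one of the pairs counted for the class.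

On a further pair from this class, no correction is applied: the difference in the gas phase is taken over in the conductor-like model of acetonitrile, and eight times out of ten that misses by 0.9 kcal/mol or less; the lower member stays the lower in 175 of 192 pairs that can be ranked; one reaction energy alone shifts by 2.3 kcal/mol in the median, at least double the 0.4 kcal/mol of a difference; whether the continuum model is right in itself, these counts do not say.

In this pair the difference changes by 1.6 kcal/mol, outside the rule's 0.9 kcal/mol; in the gas phase no lower member can be named, while in the conductor-like model of acetonitrile the ethoxy member lies lower.

How often such an estimate holds was counted on some computed cases of the class; for further cases it may hold less often.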